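`[Pd+:2]([c:4]1n(c2nc(nc(N)c2c1)SC)[C@H]1C[C@H](O)[C@@H](CO)O1)(<-[P:1](C)(C(C)(C)C)C(C)(C)C)<-[OH:5][B-:3](O)(O)[c:6]1sccc1`

Across this step palladium Pd2 keeps its phosphine, the fused heteroaryl group at C4, and O5, the hydroxyl oxygen that links it to boron B3. That heteroaryl group joins a five-membered ring to a six-membered ring, which carries an amino group and a methylsulfanyl group, and a sugar ring sits on the nitrogen next to C4. The step runs as follows: `[Pd+:2]([c:4]1n(c2nc(nc(N)c2c1)SC)[C@H]1C[C@H](O)[C@@H](CO)O1)(<-[P:1](C)(C(C)(C)C)C(C)(C)C)<-[OH:5][B-:3](O)(O)[c:6]1sccc1>>[Pd:2](<-[P:1](C)(C(C)(C)C)C(C)(C)C)(<-[OH:5][B:3](O)O)([c:4]1n([C@@H]2O[C@@H]([C@H](C2)O)CO)c2c(c1)c(N)nc(SC)n2)[c:6]1sccc1`. As drawn, the step is a transmetalation from boron to palladium. In the drawing Pd2 carries a positive charge and B3 a negative one, and B3 holds O5, further hydroxyl groups and the thienyl carbon C6. The phosphine is di-tert-butylmethylphosphine, bound through P1. C6 already touches Pd2 at the start, though the drawing shows no bond between the two. Both geometries and energies were obtained with OrbMol v2, a neural network potential.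

The forecaster, working from the drawing alone, saw a cationic square-planar palladium with the thienyl carbon already leaning into the fourth site, and concluded that no ligand had to leave. Anionic boron polarised its carbon bond toward C6, and the electron-rich thienyl ring seemed a good migrating group that could donate into the electrophilic metal. The barrier was therefore judged small, mainly the cost of tilting the ring and stretching C6-B3 while boron began to planarise. The saddle point was pictured with C6 bridging Pd2 and B3, the forming bond only a little beyond a finished palladium-aryl bond and the breaking bond moderately stretched. The forecaster took the step to be clearly downhill, as charge separation collapsed, a strong palladium-carbon bond formed, and boron became neutral and planar. Some of that gain was thought to be held back by the weak contact through O5 and by C6 sitting opposite P1.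

The potential was trained to match ωB97M-V with def2-TZVPD. The first minimum, the transition state and the second minimum are the points compared below. The bond Pd2-C6 is completed, and C6-B3 is lost. Pd2-C6 passes from 2.37 Å in the first minimum to 2.19 Å at the saddle point and to 2.04 Å in the second minimum. C6-B3 is 1.65 Å in the first minimum and 1.87 Å in the transition state. The guess for the forming bond at the saddle point, 2.15 Å, ended up 0.04 Å too short, and the guess for the breaking bond at the saddle point, 1.90 Å, lay 0.03 Å too long. Around Pd2, C6 faces P1 and O5 faces C4 at the transition state. The angle P1-Pd2-C6 is 164° at the transition state and 176° in the second minimum. Pd2-O5 goes from 2.13 Å in the first minimum to 2.13 Å at the transition state, and B3-O5 stands at 1.49 Å at the saddle, against 1.54 Å in the first minimum and 1.40 Å in the second minimum. At the saddle point Pd2-P1 measures 2.34 Å; it is 2.30 Å in the first minimum and 2.41 Å in the second minimum.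

Barriers start from the starting form, as gas-phase electronic energy. This step carries a barrier of 8.3 kcal/mol. A single initial conformer lies behind the barrier. The guess for the barrier, 8.0 kcal/mol, was 0.3 kcal/mol too low. The second minimum sits 10.6 kcal/mol below the first, which leaves a return barrier of 18.9 kcal/mol. The forecast of -18.0 kcal/mol for the end minus the start proved 7.4 kcal/mol too low. Only this step of the coupling was computed, starting from the bound boronate.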